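Notes to self, formyl shift on the diamino diene. Start at the reactant end, every bond still as drawn: `C=[C:3]([CH:2]=O)/[C:7](N)=[C:5](\C)N`. C3 carries a terminal methylene group, the formyl carbon C2, and C7. C7 bears an amino group and is drawn with a double bond to C5. C5 bears a methyl group and the second amino group.

The product is `C=[C:3]=[C:7](N)[C:5](C)(N)[CH:2]=O`. Here the formyl carbon C2 sits on C5, and C5 has four single bonds: to C2, to C7, to the methyl group and to its amino group. C3 now stands in the middle of an allene, with a double bond to the methylene carbon on one side and to C7 on the other.

Bookkeeping from the two drawings. C5-C2 forms. C3-C2 breaks. C7-C3 rises to a double bond. C7-C5 drops to a single bond. The formyl group moves from one end of the three-carbon chain C3, C7, C5 to the other end, so the reacting atoms C2, C3, C7 and C5 form a ring of four atoms at the transition state.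

Questions to carry along the path. Where in the stretch of bond changes does the transition state lie? Is the path one stage, or is there a stop on the way? How far has each of the two bonds to C2 come at the top? How high is the climb?

Conventions, so that I can read these notes again: charges are IAO charges and bond orders are Wiberg bond orders in the IAO basis. For the energies, the level is B3LYP-D3(BJ)/def2-SVP in the gas phase and the energies are given in electronic energy, unless something else is named; a barrier is counted from the minimum at the reactant end of the path.

On the number of stages, the path has a single stage.

Now walk along it. The thing to watch is C2, which is held by C3 and has to find C5 across the chain. Look at both distances from C2 at a point in the middle of the stretch: 49% into the stretch of the path in which the bonds change, the electronic energy at B3LYP-D3(BJ)/def2-SVP in the gas phase stands at 40.1 kcal/mol above the minimum at the reactant end of the path; C5-C2 is 2.10 Å long (bond order 0.26), C3-C2 is 1.55 Å long (0.90).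

Next thing to locate is the top. In the calculation, the transition state comes at 68% of the stretch of the path in which the bonds change. For its character, judged by how far the bond changes have come, the transition state is central. Which of the two bonds to C2 has come further there? The computed bond orders say that C5-C2 is further along than C3-C2 at the transition state.

The midpoints of the two bonds are worth noting too: C5-C2 is half changed at 59% of the stretch of the path in which the bonds change, and C3-C2 is half changed at 72% of that stretch.

How high is the top? The path itself has a barrier in electronic energy above the minimum at the reactant end of the path at B3LYP-D3(BJ)/def2-SVP in the gas phase that comes to 50.9 kcal/mol. A single point on the same geometries gives a barrier in electronic energy above the minimum at the reactant end of the path at ωB97M-V/def2-TZVP//B3LYP-D3(BJ)/def2-SVP in the gas phase that comes to 48.9 kcal/mol.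

Past the top, check where C2 has ended up and what is left between it and C3. At the product end of the stretch: 99% into the stretch of the path in which the bonds change, the electronic energy at B3LYP-D3(BJ)/def2-SVP in the gas phase stands at 29.8 kcal/mol above the minimum at the reactant end of the path; C5-C2 is 1.55 Å long (bond order 0.90), C3-C2 is 2.41 Å long (0.09).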